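A: Start with the drawing, `[H]/[O+]=[C-:6]\[N:3](O)[C:4](=C)C`. N3 carries three things: a hydroxyl group, the carbon C6, and C4. C6 is drawn with a negative formal charge and a double bond to a protonated oxygen that holds the positive one. C4 is the inner carbon of an isopropenyl group, with a methyl group and a terminal methylene on it.

B: And the other end of the path?

A: `C=[C:4](C)/[C:6](O)=[N:3]/O`. There C4 sits on C6, and N3 keeps its hydroxyl group while it is drawn doubly bonded to C6. The oxygen on C6 is now a plain hydroxyl group.

B: So the isopropenyl group moves from nitrogen to the neighbouring carbon. Which bonds does that touch?

A: Two. C4-N3 breaks and C6-C4 forms. The bond between C6 and N3 stays in place throughout.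

B: Then what shape do the reacting atoms take at the saddle point?

A: A ring of three atoms: C6, N3 and C4.

B: Where were the saddle point and the two minima beside it optimised?

A: At B3LYP-D3(BJ)/def2-SVP, in the gas phase. The other levels are single points on those structures.

B: Then my questions. How high is the barrier at the level of the geometries, and what do the other two levels give for it? How far does each number move? Fix the convention before any value.

A: Here it is: unless something else is named, an energy here is an electronic energy at B3LYP-D3(BJ)/def2-SVP in the gas phase, and a barrier is counted from the minimum at the reactant end of the path.

B: Go on, then, with the barriers.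

A: For this migration of C4, the barrier in electronic energy above the minimum at the reactant end of the path in the gas phase, always with the saddle point and the minima on both sides as optimised at B3LYP-D3(BJ)/def2-SVP, comes to 39.6 kcal/mol at B3LYP-D3(BJ)/def2-SVP, 38.7 kcal/mol at M06-2X/def2-TZVP and 39.2 kcal/mol at ωB97M-V/def2-TZVP.

B: And the energy of reaction, at the level of the geometries?

A: The computed path ends with a -40.7 kcal/mol reaction energy in electronic energy between the minima at the two ends of the path at B3LYP-D3(BJ)/def2-SVP in the gas phase.

B: The next level?

A: The single points yield a -40.5 kcal/mol reaction energy in electronic energy between the minima at the two ends of the path at M06-2X/def2-TZVP//B3LYP-D3(BJ)/def2-SVP in the gas phase.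

B: And the third one?

A: There one finds a -40.0 kcal/mol reaction energy in electronic energy between the minima at the two ends of the path at ωB97M-V/def2-TZVP//B3LYP-D3(BJ)/def2-SVP in the gas phase.

B: Now the shifts of the barrier against the geometries' own level, in the same order.

A: To begin, in electronic energy in the gas phase, the change from B3LYP-D3(BJ)/def2-SVP to M06-2X/def2-TZVP//B3LYP-D3(BJ)/def2-SVP moves the barrier, counted from the minimum at the reactant end of the path, by 0.9 kcal/mol, which counts as about the same.

B: And the remaining level?

A: For that one, in electronic energy in the gas phase, the change from B3LYP-D3(BJ)/def2-SVP to ωB97M-V/def2-TZVP//B3LYP-D3(BJ)/def2-SVP moves the barrier, counted from the minimum at the reactant end of the path, by 0.4 kcal/mol, which counts as about the same.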